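In `Clc1cccc([C@@H:6]([F:5])[CH2:9][SiH3:8])c1>>[F:5][SiH3:8].Clc1cccc([CH:6]=[CH2:9])c1`, the bond that has to be made is Si8-F5, and the bonds that have to be broken are Si8-C9 and C6-F5. On the left, F5 sits on C6, the carbon that also carries the chlorine-bearing ring, and Si8 sits on the neighbouring methylene carbon C9. On the right, F5 and Si8 stand in one small molecule, and C9-C6 rises to a double bond in the vinyl group on the ring. The drawn changes touch four atoms: F5, Si8, C9 and C6. The ring and its chlorine take part in none of them. As drawn, from left to right, this step is a four-centre beta-elimination of a 2-substituted ethylsilane.

The saddle point and the minima on both sides were optimised at B3LYP-D3(BJ)/def2-SVP, in the gas phase. The two other levels here, M06-2X/6-31G(d) and ωB97X-D/6-311+G(d,p), are single points on those geometries. Three questions are open. How high is the barrier at the level of the geometries? What does each of the other two levels give for this saddle point? How far does each of those numbers lie from the first? Unless something else is named, barriers are counted from the reactant at its lowest located minimum and given in electronic energy, in the gas phase, at B3LYP-D3(BJ)/def2-SVP. For the passage from the reactant to this saddle point, the calculation gives a barrier that comes to 32.1 kcal/mol in electronic energy above the reactant at its lowest located minimum at B3LYP-D3(BJ)/def2-SVP in the gas phase. The first of the single points yields a barrier that comes to 37.4 kcal/mol in electronic energy above the reactant at its lowest located minimum at M06-2X/6-31G(d)//B3LYP-D3(BJ)/def2-SVP in the gas phase. The second single point, on the same saddle point and reactant, yields a barrier that comes to 34.8 kcal/mol in electronic energy above the reactant at its lowest located minimum at ωB97X-D/6-311+G(d,p)//B3LYP-D3(BJ)/def2-SVP in the gas phase.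

How do the separate molecules on the right stand against the reactant on the left? Here the step has a reaction energy of -9.5 kcal/mol in electronic energy between the separate, relaxed molecules of the two sides at B3LYP-D3(BJ)/def2-SVP in the gas phase. The first of the single points assigns it a reaction energy of -9.5 kcal/mol in electronic energy between the separate, relaxed molecules of the two sides at M06-2X/6-31G(d)//B3LYP-D3(BJ)/def2-SVP in the gas phase. The second assigns it a reaction energy of -8.3 kcal/mol in electronic energy between the separate, relaxed molecules of the two sides at ωB97X-D/6-311+G(d,p)//B3LYP-D3(BJ)/def2-SVP in the gas phase.

Back at the saddle point, the remaining question is the distance between the barriers, taken in the same order of levels. With B3LYP-D3(BJ)/def2-SVP as the reference, M06-2X/6-31G(d)//B3LYP-D3(BJ)/def2-SVP gives a barrier, counted from the reactant at its lowest located minimum, that is 5.3 kcal/mol higher, in electronic energy in the gas phase. For the remaining level, with B3LYP-D3(BJ)/def2-SVP as the reference, ωB97X-D/6-311+G(d,p)//B3LYP-D3(BJ)/def2-SVP gives a barrier, counted from the reactant at its lowest located minimum, that is 2.7 kcal/mol higher, in electronic energy in the gas phase.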